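Notes to self on the ring opening of `C[c:1]1[n:6][n:7][n:3][n:8]1O`. Start with what the drawing shows. The reactant is a five-membered ring made of one carbon and four nitrogens. C1 carries a methyl group and is bonded in the ring to N6 and to N8. N8 carries a hydroxyl group and is bonded to C1 and to N3. N7 sits between N6 and N3 and bears no substituent, like N6 and N3 themselves.

The products are `C[C:1]#[N:6]` and `[N-:7]=[N+:3]=[N:8]O`. To get two fragments out of one ring, two ring bonds have to go: N8-C1 breaks and N7-N6 breaks. That leaves C1 and N6 in one fragment with the methyl group, and N8, N3 and N7 in the other with the hydroxyl group still on N8. In the drawn nitrile, C1 and N6 share a triple bond. In the drawn three-nitrogen fragment, N3 has a formal positive charge and N7 a formal negative one. At the saddle point the reacting atoms form a ring of five atoms.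

The saddle point and the minima on both sides of it were optimised at B3LYP-D3(BJ)/def2-SVP; every other level is a single point on those structures. Questions to keep open while reading on: how high is the barrier of this step, and how much does that value move when the level changes?

Convention for everything below: energies are given in electronic energy at B3LYP-D3(BJ)/def2-SVP in the gas phase, unless something else is named, and a barrier is counted from the minimum at the reactant end of the path.

Shifts come ahead of the absolute values, taking the levels one after another. Leaving the basis set alone, going from B3LYP-D3(BJ)/def2-SVP to B3LYP/def2-SVP//B3LYP-D3(BJ)/def2-SVP, in electronic energy in the gas phase, moves the barrier, counted from the minimum at the reactant end of the path, by 0.1 kcal/mol, which counts as about the same. Next level: going from B3LYP-D3(BJ)/def2-SVP to M06-2X/def2-TZVP//B3LYP-D3(BJ)/def2-SVP, in electronic energy in the gas phase, raises the barrier, counted from the minimum at the reactant end of the path, by 5.7 kcal/mol. And for the remaining one, going from B3LYP-D3(BJ)/def2-SVP to ωB97M-V/def2-TZVP//B3LYP-D3(BJ)/def2-SVP, in electronic energy in the gas phase, raises the barrier, counted from the minimum at the reactant end of the path, by 5.2 kcal/mol.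

Now the barriers themselves, same order of levels. On the geometry's own level the calculation has a 48.5 kcal/mol barrier in electronic energy above the minimum at the reactant end of the path at B3LYP-D3(BJ)/def2-SVP in the gas phase. The single point next to it comes out as a 48.6 kcal/mol barrier in electronic energy above the minimum at the reactant end of the path at B3LYP/def2-SVP//B3LYP-D3(BJ)/def2-SVP in the gas phase. Then comes a 54.2 kcal/mol barrier in electronic energy above the minimum at the reactant end of the path at M06-2X/def2-TZVP//B3LYP-D3(BJ)/def2-SVP in the gas phase. The fourth entry is a 53.6 kcal/mol barrier in electronic energy above the minimum at the reactant end of the path at ωB97M-V/def2-TZVP//B3LYP-D3(BJ)/def2-SVP in the gas phase.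

Reaction energies, kept apart from the barriers. What does splitting the ring into the two fragments cost from minimum to minimum? The optimisation level yields a reaction energy in electronic energy between the minima at the two ends of the path at B3LYP-D3(BJ)/def2-SVP in the gas phase that comes to 26.0 kcal/mol. Its neighbour has a reaction energy in electronic energy between the minima at the two ends of the path at B3LYP/def2-SVP//B3LYP-D3(BJ)/def2-SVP in the gas phase that comes to 24.8 kcal/mol. After that stands a reaction energy in electronic energy between the minima at the two ends of the path at M06-2X/def2-TZVP//B3LYP-D3(BJ)/def2-SVP in the gas phase that comes to 25.9 kcal/mol. To close the set, there is a reaction energy in electronic energy between the minima at the two ends of the path at ωB97M-V/def2-TZVP//B3LYP-D3(BJ)/def2-SVP in the gas phase that comes to 27.3 kcal/mol.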